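`C=CC[N:9]=[N+:7]=[N-:8].Fc1cc(F)cc(C[C:3]#[CH:2])c1`

The ring we look at has five atoms at the saddle point: N9, N7, N8, C3 and C2, and these are the atoms in which the bonds change. Let us put the whole step on the board: `C=CC[N:9]=[N+:7]=[N-:8].Fc1cc(F)cc(C[C:3]#[CH:2])c1>>C=CC[n:9]1[n:7][n:8][c:3](Cc2cc(F)cc(F)c2)[cH:2]1`. As drawn, from left to right, this step is a 1,3-dipolar cycloaddition of an azide to an alkyne.

Reading the left side, we see that N9 carries the chain with the terminal double bond, N7 stands in the middle of the nitrogen row, and N8 is its open end. On the alkyne, C2 holds the hydrogen, and C3 holds the methylene group that leads to the difluorophenyl ring. To reach the right side, we need two new bonds: N9-C2 forms and N8-C3 forms. The connections N9-N7, N7-N8 and C2-C3 stand on both sides of the arrow.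

We optimise the saddle point and the minima on both sides at B3LYP-D3(BJ)/def2-SVP in the gas phase, and every other level we take up is a single point on those geometries. Our questions are these. How high is the barrier at the geometry's own level? What is the reaction energy there? And how far does each number differ from level to level?

Unless something else is named, an energy here is an electronic energy at B3LYP-D3(BJ)/def2-SVP in the gas phase and a barrier is counted from the separated molecules. For the climb to the saddle point, the calculation finds a 13.0 kcal/mol barrier at B3LYP-D3(BJ)/def2-SVP in the gas phase, in electronic energy, above the separated molecules. The step as a whole comes with a reaction energy of -76.5 kcal/mol at B3LYP-D3(BJ)/def2-SVP in the gas phase, in electronic energy, between the separate, relaxed molecules of the two sides.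

Now let us change the basis set and leave everything else in place. What comes out is a 12.0 kcal/mol barrier at B3LYP-D3(BJ)/6-31G(d)//B3LYP-D3(BJ)/def2-SVP in the gas phase, in electronic energy, above the separated molecules. Beside it we write a reaction energy of -77.2 kcal/mol at B3LYP-D3(BJ)/6-31G(d)//B3LYP-D3(BJ)/def2-SVP in the gas phase, in electronic energy, between the separate, relaxed molecules of the two sides.

The next level leaves out the dispersion term and keeps that basis set. Here we write down a 20.2 kcal/mol barrier at B3LYP/6-31G(d)//B3LYP-D3(BJ)/def2-SVP in the gas phase, in electronic energy, above the separated molecules. Going from B3LYP-D3(BJ)/def2-SVP to B3LYP/6-31G(d)//B3LYP-D3(BJ)/def2-SVP, in electronic energy in the gas phase, raises the barrier, counted from the separated molecules, by 7.2 kcal/mol. The step as a whole now has a reaction energy of -70.7 kcal/mol at B3LYP/6-31G(d)//B3LYP-D3(BJ)/def2-SVP in the gas phase, in electronic energy, between the separate, relaxed molecules of the two sides.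

We turn to another functional and take its two basis sets one after the other. The calculation now has a 17.0 kcal/mol barrier at ωB97X-D/def2-SVP//B3LYP-D3(BJ)/def2-SVP in the gas phase, in electronic energy, above the separated molecules. Going from B3LYP-D3(BJ)/def2-SVP to ωB97X-D/def2-SVP//B3LYP-D3(BJ)/def2-SVP, in electronic energy in the gas phase, raises the barrier, counted from the separated molecules, by 4.0 kcal/mol. Its partner on the board is a reaction energy of -83.5 kcal/mol at ωB97X-D/def2-SVP//B3LYP-D3(BJ)/def2-SVP in the gas phase, in electronic energy, between the separate, relaxed molecules of the two sides.

One basis set remains. For the saddle point we note an 18.8 kcal/mol barrier at ωB97X-D/6-311+G(d,p)//B3LYP-D3(BJ)/def2-SVP in the gas phase, in electronic energy, above the separated molecules. Going from B3LYP-D3(BJ)/def2-SVP to ωB97X-D/6-311+G(d,p)//B3LYP-D3(BJ)/def2-SVP, in electronic energy in the gas phase, raises the barrier, counted from the separated molecules, by 5.8 kcal/mol. The last entry on the board is a reaction energy of -77.4 kcal/mol at ωB97X-D/6-311+G(d,p)//B3LYP-D3(BJ)/def2-SVP in the gas phase, in electronic energy, between the separate, relaxed molecules of the two sides.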